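Student: how close can one get to the barrier and the shape of the transition state of this cycloaddition from the drawn structures alone?

Let us take one attempt and go through it. The forecaster could see the two drawn molecules, the product, the list of bonds that change and the method to be used. It could see no energy, no length and no bond order from the calculation. To fix the names, partner A is `CC(=O)[C:1](C)=[N+:2]=[N-:8]`, which bears C1, N2 and N8, and partner B is `[CH:5]#[C:3]C#N`, which bears C3 and C5. The whole step is `CC(=O)[C:1](C)=[N+:2]=[N-:8].N#C[C:3]#[CH:5]>>CC(=O)[C@@:1]1(C)[N:2]=[N:8][CH:5]=[C:3]1C#N`. From the drawing anyone can read the following. C1 carries a methyl group and an acetyl group and is the carbon end of the diazo unit, and N8 is its outer nitrogen. C3 carries the cyano group, and C5 is the end of the alkyne that bears only a hydrogen. C1-C3 forms and N8-C5 forms, so a five-membered ring closes, and C1 keeps both its groups in the product.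

Now the reasoning. The forecaster reasoned that the acetyl group pulls electron density out of the diazo unit and should weaken it as a giver of electrons. It thought that the cyano group would make the alkyne a good taker of electrons but a poor giver. The forecaster judged that the meeting of C1 with C3 would be the electronically unnatural pairing, since both molecules carry a group that pulls electrons. It also reasoned that this contact would have the least room, since C1 has four substituents in the product and C3 bears the cyano group. The forecaster concluded that C1-C3 should be the longer of the two new contacts, and that N8 should come closer to the unsubstituted C5. For the barrier it expected that the two electron-pulling groups would make the molecules poorly complementary and would raise the cost, and that the loss of free motion on joining them would add its share. From the lengths it had in mind, the forecaster inferred that the saddle point would lie about midway between the two ends of the path.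

We begin with the geometry, where the reacting atoms form a ring of five atoms. The optimised saddle point has C1-C3 measuring 2.32 Å at the transition state. The forecast of 2.45 Å for C1-C3 came out 0.13 Å too long, which counts as a hit. At the other end of the ring the structure shows N8-C5 measuring 2.08 Å. For this contact, the forecast of 2.20 Å for N8-C5 came out 0.12 Å too long, which counts as a hit.

Next the energy, which needs a convention: barriers are counted from the complex of the two partners; unless something else is named they are given in free energy (low modes after Grimme, 1 M), in the gas phase, at ωB97M-V/def2-TZVP//B3LYP-D3(BJ)/def2-SVP. On that footing the calculation gives a 21.2 kcal/mol barrier in free energy (low modes after Grimme, 1 M) above the complex of the two partners at ωB97M-V/def2-TZVP//B3LYP-D3(BJ)/def2-SVP in the gas phase. The blind forecast of 22.0 kcal/mol for the barrier in free energy (low modes after Grimme, 1 M) above the complex of the two partners at ωB97M-V/def2-TZVP//B3LYP-D3(BJ)/def2-SVP in the gas phase came out 0.8 kcal/mol too high, which counts as a hit.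

What remains is how far the bonds have come at the saddle point. A word on the measure: the bond orders are of Wiberg's kind, in the IAO basis and the charges are IAO charges, at B3LYP-D3(BJ)/def2-SVP. Bond by bond, C1-C3 has made 26% of its change in bond order at the transition state, and N8-C5 has made 33% of its change in bond order. As a single figure, the two forming bonds have made 30% of their change in bond order on average. On the place of the saddle point along the path, the blind forecast that the transition state would be central does not hold: the saddle point is early.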